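`COC(=O)[CH:7]=[N+:5]=[N-:6].C[C:2]([N+](=O)[O-])=[CH2:3]`

C7-C3 forms and N6-C2 forms, and those are the two new bonds of this step. C7-N5 drops to a single bond, and C3-C2 drops to a single bond. As drawn, no bond breaks: every atom joined to a neighbour at the start is still joined to that neighbour at the end. The whole reaction is `COC(=O)[CH:7]=[N+:5]=[N-:6].C[C:2]([N+](=O)[O-])=[CH2:3]>>COC(=O)[C@@H:7]1[N:5]=[N:6][C@@:2](C)([N+](=O)[O-])[CH2:3]1`.

One reactant is methyl diazoacetate, `COC(=O)[CH:7]=[N+:5]=[N-:6]`. Its diazo group runs from the terminal nitrogen N6 through the central nitrogen N5 to the diazo carbon C7. As drawn, N5 carries the positive formal charge and N6 the negative one. C7 carries one hydrogen and a methyl ester group, attached through the carbonyl carbon of the ester.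

The other reactant is a propene with a nitro group on its middle carbon, `C[C:2]([N+](=O)[O-])=[CH2:3]`. C3 is the methylene end of the alkene and carries two hydrogens. C2 is the inner alkene carbon. It carries a methyl group and the nitro group, attached through the nitro nitrogen, and it has no hydrogen.

The product is `COC(=O)[C@@H:7]1[N:5]=[N:6][C@@:2](C)([N+](=O)[O-])[CH2:3]1`, a pyrazoline with a ring of five atoms in the order C7, N5, N6, C2, C3. N5 and N6 are neighbours in the ring, joined by a double bond, and the formal charges of the diazo group are gone. The methyl ester group stays on C7, which keeps its hydrogen and lies between N5 and C3. The methyl group and the nitro group both stay on C2, which lies between N6 and C3 and carries no hydrogen. C3 is the ring methylene, between C7 and C2. C7 and C2 each bear four different groups, and the product is drawn with a defined configuration at each of them.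

This reaction's class has a card, which rests on 55 reactions of our own computing; each is, as drawn, a 1,3-dipolar cycloaddition of a diazo compound to an alkene, and has a path that joins its two ends; all of them are computed here along the path that bonds the substituted carbon of the alkene to the nitrogen end of the dipole, pair a diazo compound with a 1,1-disubstituted alkene, and vary in the group on the diazo carbon and in the second group on the carbon that bears a methyl group. Energies are electronic energies at ωB97M-V/def2-TZVP//B3LYP-D3(BJ)/def2-SVP in the gas phase; a barrier counts from the separated molecules. The card's median barrier is 16.9 kcal/mol, and eight of ten of its barriers lie between 11.4 kcal/mol and 22.4 kcal/mol. How far such an estimate carries, the members show: left out in turn and given the median of the others, they are missed by 3.8 kcal/mol on the mean; for 31% of them the estimate lies within two kcal/mol. Made without this reaction, the estimate is 16.9 kcal/mol. The barrier from the calculation itself is 13.7 kcal/mol. Against the card's middle eight tenths this barrier lies inside the span. The estimate came out 3.2 kcal/mol too high, a miss smaller than the card's mean error of 3.8 kcal/mol. At the saddle point, C7-C3: between 2.11 Å and 2.24 Å in eight of ten of the card's reactions, 2.20 Å by the card's estimate, 2.11 Å in the calculation; N6-C2: between 2.21 Å and 2.47 Å in eight of ten of the card's reactions, 2.32 Å by the card's estimate, 2.33 Å in the calculation. The saddle point is early, judged by how far the bond changes have come.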